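Let us read the drawing together, starting with what sits around the reacting atoms: `C[Si](C)(C)/[C:3]([CH3:7])=[CH:8]/[CH:1]=[CH:6]\C=C\F>>C[Si](C)(C)[C:3](=[CH2:7])/[CH:8]=[CH:1]\[CH2:6]/C=C/F`. We see that C3 carries the trimethylsilyl group and the methyl carbon C7, and H7 is one of the hydrogens on C7. From C3 a double bond runs to C8, a single bond joins C8 to C1, and a double bond runs from C1 to C6. The fluorovinyl group hangs on C6, at the far end of that chain.

Comparing the two sides, we find that H7-C7 breaks and H7-C6 forms. C7-C3 rises to a double bond, and C8-C1 rises to a double bond. C3-C8 drops to a single bond, and C1-C6 drops to a single bond. On the right, C7 is a terminal methylene and C6 is a saturated carbon bearing the former H7.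

The step drawn here, read from left to right, is a [1,5]-sigmatropic hydrogen shift.

What could we say from the structures alone? The forecaster reasoned that the old carbon-hydrogen bond would have to break substantially while the new one would be only partly formed. The forecaster thought the trimethylsilyl group would do little to the migrating hydrogen. It reasoned that the fluorovinyl group would be too remote from the breaking bond to matter much. The forecaster expected a barrier close to that of a plain pentadiene. The forecaster also expected the step to run uphill because the triene conjugation would be broken and a less substituted terminal alkene would appear.

Now we need numbers, so we fix our convention: unless something else is named, an energy here is an electronic energy at ωB97M-V/def2-TZVP on geometries from B3LYP-D3(BJ)/def2-SVP in the gas phase, and a barrier is counted from the reactant at its lowest located minimum. How high is the climb? The calculation gives a barrier in electronic energy above the reactant at its lowest located minimum at ωB97M-V/def2-TZVP//B3LYP-D3(BJ)/def2-SVP in the gas phase that comes to 43.1 kcal/mol. The blind forecast of 37.0 kcal/mol for the barrier in electronic energy above the reactant at its lowest located minimum at ωB97M-V/def2-TZVP//B3LYP-D3(BJ)/def2-SVP in the gas phase came out 6.1 kcal/mol too low.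

That figure is only the start of our list. Zero-point energy is the vibrational energy that every molecule retains even in its lowest vibrational state. Adding it, we write a barrier in electronic energy with zero-point energy above the reactant at its lowest located minimum at ωB97M-V/def2-TZVP//B3LYP-D3(BJ)/def2-SVP in the gas phase that comes to 40.0 kcal/mol. Enthalpy comes next on the board, as a barrier in enthalpy above the reactant at its lowest located minimum at ωB97M-V/def2-TZVP//B3LYP-D3(BJ)/def2-SVP in the gas phase that comes to 39.3 kcal/mol. For free energy we have a barrier in free energy (harmonic, 1 atm) above the reactant at its lowest located minimum at ωB97M-V/def2-TZVP//B3LYP-D3(BJ)/def2-SVP in the gas phase that comes to 41.0 kcal/mol. Changing the standard state, we get a barrier in free energy (harmonic, 1 M) above the reactant at its lowest located minimum at ωB97M-V/def2-TZVP//B3LYP-D3(BJ)/def2-SVP in the gas phase that comes to 41.0 kcal/mol. Treating the low modes differently, we arrive at a barrier in free energy (low modes after Grimme, 1 atm) above the reactant at its lowest located minimum at ωB97M-V/def2-TZVP//B3LYP-D3(BJ)/def2-SVP in the gas phase that comes to 40.9 kcal/mol. The last entry in this column is a barrier in free energy (low modes after Grimme, 1 M) above the reactant at its lowest located minimum at ωB97M-V/def2-TZVP//B3LYP-D3(BJ)/def2-SVP in the gas phase that comes to 40.9 kcal/mol.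

Where does the step lead? The path ends with a reaction energy in electronic energy between the minima at the two ends of the path at ωB97M-V/def2-TZVP//B3LYP-D3(BJ)/def2-SVP in the gas phase that comes to 1.7 kcal/mol. We also have a reaction energy in electronic energy between the minima at the two ends of the path at B3LYP-D3(BJ)/def2-SVP in the gas phase that comes to 4.4 kcal/mol. The separated molecules show a reaction energy in electronic energy between the separate, relaxed molecules of the two sides at ωB97M-V/def2-TZVP//B3LYP-D3(BJ)/def2-SVP in the gas phase that comes to 6.3 kcal/mol. The blind forecast of 7.0 kcal/mol for the reaction energy in electronic energy between the separate, relaxed molecules of the two sides at ωB97M-V/def2-TZVP//B3LYP-D3(BJ)/def2-SVP in the gas phase came out 0.7 kcal/mol too high, which counts as a hit.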